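`[CH:4]#[N+:9][S-:8].CS(=O)(=O)/[N:3]=[CH:7]/C`

You have a methanesulfonyl group on N3, a methyl group and a hydrogen on C7, and one hydrogen on C4; here is the step as drawn: `[CH:4]#[N+:9][S-:8].CS(=O)(=O)/[N:3]=[CH:7]/C>>CS(=O)(=O)[N:3]1[S:8][N:9]=[CH:4][C@H:7]1C`.

As drawn, from left to right, this step is a 1,3-dipolar cycloaddition of a nitrile sulfide to an imine.

This way round is one of two ways in which these two partners could add; calculation alone does not settle which way such partners take in an experiment.

What is the molecule that holds C4? It is a chain of three heavy atoms: C4 is triply bonded to N9, and N9 is bonded to S8, with a formal positive charge on N9 and a formal negative charge on S8. And its partner? It is an imine, with C7 doubly bonded to N3. What stands on the right? You see one molecule, built on a five-membered ring of two carbons, two nitrogens and one sulfur.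

Which bonds are new? C4-C7 forms between the two carbons, and S8-N3 forms between the sulfur and the imine nitrogen. Which bonds are gone? No pair of bonded atoms comes apart. C7-N3 drops to a single bond, and C4-N9, triple on the left, is a double bond on the right. What about the formal charges? The product is drawn with none on N9 or S8. What does C7 carry on the right? It has four different neighbours, C4, N3, the methyl group and the hydrogen, and it is drawn as a stereocentre of one configuration.

Each reaction energy is taken between the separate, relaxed molecules of the two sides; both levels are run on one set of geometries, from B3LYP-D3(BJ)/def2-SVP; the comparison is of electronic energies in the gas phase.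

From B3LYP-D3(BJ)/def2-SVP to ωB97M-V/def2-TZVP this step's reaction energy goes from -31.5 kcal/mol to -38.7 kcal/mol: the reaction energy shifts by -7.2 kcal/mol.

For this class (69 counted steps), the shift has its median at -5.4 kcal/mol; -6.8 kcal/mol to -4.4 kcal/mol holds eight of ten; this step is not among those counted; it lies under that span.

For a further step in this class, take 5.4 kcal/mol off its reaction energy at B3LYP-D3(BJ)/def2-SVP to estimate the one at ωB97M-V/def2-TZVP, usually to within 1.4 kcal/mol, as far as that span reaches from the median; the margin is on the shift between the two levels alone, not on how accurate either level is.

Applied to this step, the rule turns -31.5 kcal/mol into -36.9 kcal/mol (less 5.4 kcal/mol); at ωB97M-V/def2-TZVP the calculation gives -38.7 kcal/mol, 1.8 kcal/mol away, outside the margin.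

How often such an estimate holds was counted on some computed cases of the class; for further cases it may hold less often.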